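Begin with what the forecaster had in hand: the structures, the bonds that change, the level and the medium, and no number of the calculation. Here is the step you are looking at: `C/[CH:7]=[CH:1]/C.Fc1cc(F)cc([C:4](=[O:3])[O:2][OH:6])c1>>C[C@@H:7]1[C@@H:1](C)[O:6]1.Fc1cc(F)cc([C:4]([OH:3])=[O:2])c1`. The step drawn here, read from left to right, is an epoxidation of an alkene by a peracid (the Prilezhaev reaction). Partner A is `C/[CH:7]=[CH:1]/C`, which bears C1 and C7, and partner B is `[O:3]=[C:4]([O:2][OH:6])c1cc(F)cc(F)c1`, which bears O2, O3, C4, O6 and H6.

Read the drawing with me. C7-O6 and C1-O6 form, so O6 ends up joined to both carbons. O6-O2 breaks, O6-H6 breaks and H6-O3 forms, so H6 ends up on O3. Three bonds form and two break. Each of C1 and C7 carries a methyl group, and partner B has two fluorine atoms on its ring.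

How high should the barrier be? The forecaster reasoned that the two methyl groups would raise the energy of the alkene pi orbital. It reasoned that the two fluorine atoms would stabilize the negative charge developing on O2 and O3. The forecaster expected both effects to push the barrier down.

And where on the path should the transition state lie? The forecaster judged the step strongly exothermic because two strong carbon-oxygen bonds would form at the expense of a weak oxygen-oxygen bond. The forecaster concluded that the transition state should come early. The forecaster expected the forming bond C7-O6 to be still long. It expected H6 to stay bound to O6 because the proton shift should lag behind the oxygen transfer.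

Now to the calculation. How high is the barrier? Unless something else is named, an energy here is an electronic energy at PBE0-D3(BJ)/def2-TZVP on geometries from B3LYP-D3(BJ)/def2-SVP in the gas phase and a barrier is counted from the separated molecules. With the geometry method alone you meet a barrier that comes to 8.2 kcal/mol in electronic energy above the separated molecules at B3LYP-D3(BJ)/def2-SVP in the gas phase. The figure that counts here is a barrier that comes to 13.0 kcal/mol in electronic energy above the separated molecules at PBE0-D3(BJ)/def2-TZVP//B3LYP-D3(BJ)/def2-SVP in the gas phase. The blind forecast of 12.0 kcal/mol for the barrier in electronic energy above the separated molecules at PBE0-D3(BJ)/def2-TZVP//B3LYP-D3(BJ)/def2-SVP in the gas phase turned out 1.0 kcal/mol too low, which counts as a hit. Across the whole step comes a reaction energy of -54.0 kcal/mol in electronic energy between the separate, relaxed molecules of the two sides at PBE0-D3(BJ)/def2-TZVP//B3LYP-D3(BJ)/def2-SVP in the gas phase.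

What does reaching the saddle point cost each partner? The electronic distortion energy of partner B at B3LYP-D3(BJ)/def2-SVP in the gas phase, 24.6 kcal/mol, is larger than that of partner A, 1.2 kcal/mol. Against that stands an electronic interaction energy of -17.5 kcal/mol between the two distorted partners at the transition state at B3LYP-D3(BJ)/def2-SVP in the gas phase.

Next, the geometry of the saddle point. Take the carbon-oxygen contacts, where the optimised structure has a C7-O6 distance of 2.12 Å at the transition state. The forecast of 2.05 Å for C7-O6 turned out 0.07 Å too short, which counts as a hit. C7-O6 at the transition state, 2.12 Å, and C1-O6, 2.13 Å, are about the same. Now follow H6: the path opens with an O6-H6 distance of 0.99 Å at the reactant end of the path, and the saddle point has an O6-H6 distance of 1.00 Å at the transition state. The forecast of 1.01 Å for O6-H6 turned out 0.01 Å too long, which counts as a hit. Its new contact stands at an H6-O3 distance of 1.66 Å. Along O6-O2 you start from an O6-O2 distance of 1.42 Å at the reactant end of the path and arrive at an O6-O2 distance of 1.81 Å at the transition state.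

How far have the bonds come by this point? The bond orders are of Wiberg's kind, in the IAO basis and the charges are IAO charges, at B3LYP-D3(BJ)/def2-SVP. The bond order of C7-O6 at the transition state, 0.27, and that of C1-O6, 0.27, are about the same. C7-O6 has covered 29% of the way to its product bond order at the transition state, and O6-H6 has covered 7% of the way to its product bond order. O6-O2 has covered 45% of the way to its product bond order. The several forming and breaking bonds have made 25% of their change in bond order on average. The blind forecast that the transition state would be early holds: this is an early transition state.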